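`CC(=O)c1ccc(-c2ccc[c:1]([N+:9]#[C-:4])c2)cc1`

C1-C4 and C1-N9 are the two bonds to track in this reaction: `CC(=O)c1ccc(-c2ccc[c:1]([N+:9]#[C-:4])c2)cc1>>CC(=O)c1ccc(-c2ccc[c:1]([C:4]#[N:9])c2)cc1`. As drawn, from left to right, this step is a rearrangement of an isocyanide to a nitrile. C1-C4 forms and C1-N9 breaks, and both bonds belong to C1, the ring carbon that changes its partner.

Notes on the drawing, starting from the left side. The reactant, `[C-:4]#[N+:9][c:1]1cccc(-c2ccc(C(C)=O)cc2)c1`, is built from two benzene rings joined by a single bond. One ring carries the isocyano group and the other carries an acetyl group. In the isocyano group, N9 sits on ring carbon C1, and C4 is the terminal atom, attached to N9 by a triple bond and to nothing else. As drawn, N9 has a formal plus charge and C4 a formal minus charge. On the ring that holds C1, the isocyano group and the link to the second ring stand meta to each other. C1 has two ring neighbours, each a carbon with a hydrogen and no substituent. One of those two neighbours is the carbon between C1 and the ring carbon that holds the second ring. On the second ring, the acetyl group stands para to the link between the rings.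

Now the right side. In the product, `CC(=O)c1ccc(-c2ccc[c:1]([C:4]#[N:9])c2)cc1`, C4 sits on C1, and N9 is the terminal atom, attached to C4 by a triple bond and to nothing else. The drawn formal charges are gone, and the ring now carries a neutral cyano group, still meta to the link between the rings. So the two-atom group has turned end for end on C1. The atom attached to the ring is now C4, the one that carried the minus charge, and N9, the one that carried the plus charge, is the outer atom.

Nothing enters or leaves, so reactant and product are isomers. The drawn connectivity differs at three atoms: C1, C4 and N9. Both rings stay six-membered and intact, and C1 keeps its two ring neighbours. The acetyl group and the second ring carry no labels and are drawn identically on both sides of the arrow.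

How far a bond has come means the share that it has made of its change in Wiberg bond order between the path's two ends; energies are electronic, at B3LYP-D3(BJ)/def2-SVP, in the gas phase, counted from the minimum at the reactant end of the path. 42.2 kcal/mol up to the saddle point, -19.2 kcal/mol from end to end of the path. At the saddle point C1-C4 measures 1.64 Å (bond order 0.68) and C1-N9 measures 1.78 Å (bond order 0.45). 60%: so far, on the mean, the two forming and breaking bonds have come at the saddle point; over 195 steps of the class, computed alike, the median is 61%, and the middle eight tenths run from 53% to 62%: this step lies inside that span. Beside two other classes computed alike, from the most downhill on, each with its median reaction energy and the median of how far the bonds have come at its saddle points: 65 steps of the kind a loss of carbon dioxide from a dioxazolone to an isocyanate (the Lossen type): -46.0 kcal/mol, 45%; this step's own class, 195 steps: -19.3 kcal/mol, 61%; 152 steps of the kind a [1,5]-sigmatropic shift of a silyl group around a cyclopentadiene ring: +1.4 kcal/mol, 51%. On a next step of this step's class allow for 8 points to either side of the class's median: eight of ten or more of its steps lie within that.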